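For the step `o1c2c(cccc2)c(c([c:9]1[O-:6])C(=O)NCCCCCCN)=O.[CH3:5][Br:1]>>[c:9]1(oc2c(cccc2)c(c1C(NCCCCCCN)=O)=O)[O:6][CH3:5].[Br-:1]`, what does the transition state look like around C5, and how high does the barrier lie?

In kind, the step is a halide displacement at carbon by an aryloxide.

One bond forms, O6-C5, and one breaks, C5-Br1. In the reactants O6 bears the formal negative charge and is bonded to C9, a carbon of the six-membered ring that is also bonded to the ring oxygen. The ring carbon next to C9 carries the amide group with its aminohexyl chain, and the ring carbonyl group sits beside that carbon. C5 is a methyl carbon bonded to bromine and three hydrogens, with no other group on it.

Which lengths frame the change? The reference values are C5-Br1 measuring 1.96 Å at the reactant end and O6-C5 measuring 1.46 Å at the end of the path. What are the two bonds like at the saddle point, and what angle do O6, C5 and Br1 make there? The forming and breaking bonds stand at 1.85 Å for O6-C5 and 2.58 Å for C5-Br1 at the transition state, with O6-C5-Br1 at 177° in the transition state.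

How far has each bond changed there? Here, Wiberg bond orders and charges stem from GFN2-xTB. The computed structure has a bond order of 0.46 for O6-C5 in the transition state and a bond order of 0.42 for C5-Br1. What of C9-O6, the bond that joins O6 to the ring? Beside those two stands a bond order of 1.40 for C9-O6.

Which partner gives electrons? In the calculation, the substrate has given up charge at the transition state, and the bromomethane has taken up charge at the transition state.

What is the barrier? Energies and structures stem from OrbMol v2, which is a neural network potential. Now to the energy: the measure is gas-phase free energy (low modes after Grimme, 1 atm and 298 K), from the partners' complex, save where noted. The step has a 23.8 kcal/mol barrier. The path was traced from a single initial conformer. The potential approximates ωB97M-V/def2-TZVPD.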